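Which bonds are new and which are altered in the step `C[C:1](=[O:8])[CH:3]=[C:10]=[O:4].C/[N:2]=[CH:7]/c1ccc(F)cc1>>C[C:1]1=[CH:3][C:10](=[O:4])[N:2](C)[C@@H:7](c2ccc(F)cc2)[O:8]1`, and what stands at the reacting atoms?

On the left stands the alpha-oxoketene `C[C:1](=[O:8])[CH:3]=[C:10]=[O:4]`: a methyl group sits on the carbonyl carbon C1 next to O8, and the ketene carbon C10 holds O4. The imine `C/[N:2]=[CH:7]/c1ccc(F)cc1` has a methyl group on N2 and a para-fluorophenyl group on C7. The step drawn here, read from left to right, is a [4+2] cycloaddition of an alpha-oxoketene with an imine to a 2,3-dihydro-1,3-oxazin-4-one.

The reacting atoms of the ketene partner are O8 and C10, the two ends of the chain O8, C1, C3, C10. Those of the imine are C7 and N2, the two atoms of its double bond. Two bonds form: O8-C7 joins the carbonyl oxygen to the imine carbon, and C10-N2 joins the ketene carbon to the imine nitrogen. The heterocycle of the product `C[C:1]1=[CH:3][C:10](=[O:4])[N:2](C)[C@@H:7](c2ccc(F)cc2)[O:8]1` has six ring atoms. No pair of bonded atoms comes apart. C1-C3 rises to a double bond, while O8-C1, C3-C10 and C7-N2 each drop to a single bond. In the product, C7 carries O8, N2, the para-fluorophenyl group and its hydrogen, and it is drawn as a stereocentre with one defined configuration. N2 is bonded to C10 and bears its methyl group, so the ring holds an amide unit. O8 is bonded to C7 and C1, and C1 belongs to the ring's carbon-carbon double bond, so O8 is an enol ether oxygen.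

The level is B3LYP-D3(BJ)/def2-SVP in the gas phase, for geometries and harmonic frequencies too; the two reaction energies told here are taken between the separate, relaxed molecules of the two sides, as the product side's energy less the reactant side's; the class is one in which two molecules become one; free energies are for ideal gases at 298.15 K, each species at 1 atm. The correction of this step is +19.6 kcal/mol: its reaction energy is -37.9 kcal/mol in electronic energy and -18.3 kcal/mol in free energy. By itself the entropy term is +15.5 kcal/mol: of two molecules' translation and rotation only one molecule's is left in the product; the remaining +4.1 kcal/mol of the correction comes from zero-point energy and thermal enthalpy. Class aside, over 22,021 computed steps in which two molecules become one, none larger than 28 non-hydrogen atoms, +18.1 kcal/mol is the median correction, and from +16.1 kcal/mol to +19.7 kcal/mol lie four in five; so a step of no known class is estimated by its electronic reaction energy plus 18.1 kcal/mol, with 2.0 kcal/mol as the margin. That count is mostly of cycloadditions, though, and a whole class of any kind can lie outside its margin, often at about 15 kcal/mol. +20.2 kcal/mol is the median correction of 40 counted steps of this one class; four in five of them lie from +19.5 kcal/mol to +21.1 kcal/mol; this step's own correction lies inside that range. The class's rule gives a further step's reaction energy in free energy as its electronic reaction energy plus 20.2 kcal/mol, give or take 0.9 kcal/mol (how far that range reaches from its median); what the margin covers is the correction's spread, not the error of a reaction energy. The coarser rule, worked on this step, gives -19.8 kcal/mol where the calculation has -18.3 kcal/mol: 1.5 kcal/mol apart, inside the coarser rule's margin of 2.0 kcal/mol. With the class known, -37.9 kcal/mol plus 20.2 kcal/mol comes to -17.7 kcal/mol, which leaves 0.6 kcal/mol to the computed -18.3 kcal/mol, inside the class's margin of 0.9 kcal/mol; the nearer estimate is the class's.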